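Here is the step on the board today: `C[O:2][CH2:5][C:8](C)(O)[CH2:9]N>>C[O:2][C:8](C)(O)[CH2:5][CH2:9]N`. The forecaster thought of a dyotropic exchange, one concerted motion in which both migrating groups would pass through bridging positions. Read the labels with me: C5-C9 and C8-O2 form, while C8-C9 and C5-O2 break.

What would such a step cost? The forecaster reasoned that no charge would be generated and that no ring would help. It argued that the gas phase could stabilise no zwitterionic alternative. The whole burden should then fall on a tight arrangement, with the oxygen and the carbon each partly bonded to two carbons at once. Neutral exchanges of this sort were, to the forecaster, among the most costly elementary steps, and it expected a barrier to match.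

And the geometry? C9 should sit roughly midway between C5 and C8, with partial bonds to both. The forecaster expected the breaking C8-C9 to be a little shorter than the forming C5-C9, since the product side should be only mildly favoured. Both bonds should be well stretched from a normal single bond. What look would that give the transition state? With near-equal partial bonds on both sides, the forecaster judged it central.

Let us turn to the calculation. Unless something else is named, an energy here is an electronic energy at ωB97M-V/def2-TZVP on geometries from B3LYP-D3(BJ)/def2-SVP in the gas phase, and a barrier is counted from the minimum at the reactant end of the path. Begin with the two ends of the path, where the calculation finds a -6.8 kcal/mol reaction energy in electronic energy between the minima at the two ends of the path at ωB97M-V/def2-TZVP//B3LYP-D3(BJ)/def2-SVP in the gas phase. How high is the pass between them? The barrier in electronic energy above the minimum at the reactant end of the path in the gas phase, always with the saddle point and the minima on both sides as optimised at B3LYP-D3(BJ)/def2-SVP, comes to 82.9 kcal/mol at B3LYP-D3(BJ)/def2-SVP, 90.7 kcal/mol at M06-2X/def2-TZVP and 89.0 kcal/mol at ωB97M-V/def2-TZVP. The blind forecast of 85.0 kcal/mol for the barrier in electronic energy above the minimum at the reactant end of the path at ωB97M-V/def2-TZVP//B3LYP-D3(BJ)/def2-SVP in the gas phase lies 4.0 kcal/mol under the calculated value.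

Now stand on the saddle point itself, which carries a single imaginary frequency of 674i cm-1. Which bonds move in that mode? Of the stretching of the four forming and breaking bonds in the imaginary mode, C5-O2 makes up 43%, and of the stretching of the four forming and breaking bonds in the imaginary mode, C5-C9 makes up 41%. For the remaining two, of the stretching of the four forming and breaking bonds in the imaginary mode, C8-C9 makes up 12%, and of the stretching of the four forming and breaking bonds in the imaginary mode, C8-O2 makes up 5%.

Take the new carbon-carbon bond. You finish the path with C5-C9 at 1.54 Å at the product end of the path, and the saddle point has C5-C9 at 2.11 Å at the transition state. On that distance, the forecast of 2.10 Å for C5-C9 is 0.01 Å shorter than the calculated value and counts as a hit.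

Turn to the bond that C9 leaves. The path opens with C8-C9 at 1.55 Å at the reactant end of the path, and the saddle point has C8-C9 at 2.28 Å at the transition state. The forecast of 2.00 Å for C8-C9 is 0.28 Å shorter than the calculated value. The guess that the breaking C8-C9 would be a little shorter than the forming C5-C9 does not hold: it is the longer of the two.

What about the oxygen? Its old bond opens the path with C5-O2 at 1.40 Å at the reactant end of the path, and the saddle point has C5-O2 at 2.12 Å at the transition state. Its new bond stands with C8-O2 at 2.46 Å, and the path closes with C8-O2 at 1.42 Å at the product end of the path.

How far has each bond come by then? Bond orders are Wiberg bond orders in the IAO basis and charges are IAO charges, at B3LYP-D3(BJ)/def2-SVP. The bond order of C5-C9 at the transition state, 0.38, is larger than that of C8-O2, 0.08. The bond order of C8-C9 at the transition state, 0.24, and that of C5-O2, 0.23, are about the same.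

Now count each change as a percentage of the whole journey, bond by bond. C5-O2 has made 79% of its change in bond order at the transition state, and C8-C9 has made 76% of its change in bond order. For the new bonds, C5-C9 has made 38% of its change in bond order, and C8-O2 has made 5% of its change in bond order. In what sequence do they move? Along the path the bonds change in one stage. As for the details, along the path C5-C9 lags behind C5-O2, and along the path C8-C9 changes before C8-O2. Put the four bonds on one scale: on average the four forming and breaking bonds stand at 49% of their change in bond order at the transition state. And the look of the transition state? The blind forecast that the transition state would be central holds: the transition state is central.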